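Start with what you can read off the drawing, `CO[C:1](=O)[C@@:7]1(C)[CH:2]=[CH:3][C:6](COC(C)=O)=[CH:4]1`. You have a five-membered carbon ring. C7 carries two groups, a methyl group and the ester group, and C1 is the carbonyl carbon of that ester. What are the neighbours of C7 in the ring? C2 stands on one side and C4 on the other. C2 has a double bond to C3, C4 has a double bond to C6, and a single bond joins C3 to C6. C6 carries the acetoxymethyl group. C4 therefore stands right next to the carbon with that group, and C3 stands between that carbon and C2.

Where can the ester go? Its bond to the ring, C1-C7, has to break, and C1 can move to either neighbour of C7. Move it to C2 and you have the shift to the remote carbon: `CO[C:1](=O)[C@@:7]1(C)[CH:2]=[CH:3][C:6](COC(C)=O)=[CH:4]1>>CO[C:1](=O)[C@@H:2]1[C:7](C)=[CH:4][C:6](COC(C)=O)=[CH:3]1`. Here C1-C2 forms and C1-C7 breaks. C7-C4 and C3-C6 each rise to a double bond, while C2-C3 and C6-C4 each drop to a single bond. Move it to C4 and you have the shift towards the group: `CO[C:1](=O)[C@:7]1(C)[CH:2]=[CH:3][C:6](COC(C)=O)=[CH:4]1>>CO[C:1](=O)[C@@H:4]1[C:7](C)=[CH:2][CH:3]=[C:6]1COC(C)=O`. The reactant is drawn here as the mirror image of the one above, but either enantiomer can take either path. Now C1-C4 forms and C1-C7 breaks. C7-C2 and C6-C3 each rise to a double bond, while C4-C6 and C3-C2 each drop to a single bond.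

What would you expect from the structures alone? The forecaster reasoned that the ring would behave like a delocalized five-carbon fragment at the transition state. It mistakenly thought that C6 would sit at a node of that fragment on both paths, whereas the pentadienyl nonbonding orbital has a node at C6 only for the shift to C4. From that mistaken premise the forecaster argued that the acetoxymethyl group would be felt almost equally on both paths electronically. The forecaster reasoned that the ester would come close to that group on its way to C4. It expected only ring hydrogens near the ester on its way to C2. The forecaster expected that the two barriers would be close and that the shift to the remote carbon would have the lower one.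

Energies are given in electronic energy at ωB97M-V/def2-TZVP//B3LYP-D3(BJ)/def2-SVP in the gas phase, unless something else is named, and a barrier is counted from the reactant at its lowest located minimum. The blind forecast that the shift to the remote carbon path would have the lower barrier does not hold: the barrier in electronic energy above the reactant at its lowest located minimum at ωB97M-V/def2-TZVP//B3LYP-D3(BJ)/def2-SVP in the gas phase on the shift to the remote carbon path, 29.8 kcal/mol, is higher than that on the shift towards the group path, 26.8 kcal/mol. As for the size of the gap, the blind forecast of 1.5 kcal/mol for the gap by which the shift to the remote carbon path would lie below the other, both barriers taken in electronic energy above the reactant at its lowest located minimum at ωB97M-V/def2-TZVP//B3LYP-D3(BJ)/def2-SVP in the gas phase, came out 4.5 kcal/mol too large.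

How far has each new bond come at its saddle point? By bond order is meant the Wiberg bond order in the IAO basis, by charge the IAO charge, at B3LYP-D3(BJ)/def2-SVP. On the remote side, C1-C2 has covered 45% of the way to its product bond order at the transition state of the shift to the remote carbon path. On the other side, C1-C4 has covered 45% of the way to its product bond order at the transition state of the shift towards the group path. The transition state is central in both paths. The two paths are about the same in the share of its change in bond order that C1-C7 has made, the charge on C1 and the charge on C7, all at the transition state. Now look at the carbon that receives the ester: the calculation has C2 with a charge of -0.15 e at the transition state of the shift to the remote carbon path, beside C4 with a charge of -0.14 e at the transition state of the shift towards the group path.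

Where does that leave the fork? The shift towards the group path is favoured over the shift to the remote carbon path, of the paths computed, and the barrier in electronic energy above the reactant at its lowest located minimum at ωB97M-V/def2-TZVP//B3LYP-D3(BJ)/def2-SVP in the gas phase of the shift to the remote carbon path lies 3.0 kcal/mol above that of the shift towards the group path. And what about the products on each side? The reaction energy in electronic energy between the separate, relaxed molecules of the two sides at ωB97M-V/def2-TZVP//B3LYP-D3(BJ)/def2-SVP in the gas phase on the shift towards the group path, -5.4 kcal/mol, is lower than that on the shift to the remote carbon path, -3.2 kcal/mol. Now turn to the level that supplied the geometries: the barrier in electronic energy above the reactant at its lowest located minimum at B3LYP-D3(BJ)/def2-SVP in the gas phase on the shift to the remote carbon path, 26.6 kcal/mol, is higher than that on the shift towards the group path, 23.1 kcal/mol.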